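Look at the ring of five reacting atoms at the saddle point of this step, `[CH:5]#[N+:1][O-:6].CC(=O)OC[CH:8]=[C:9](C)C>>CC(=O)OC[C@@H:8]1[CH:5]=[N:1][O:6][C:9]1(C)C`. Which atoms are they? C5, N1 and O6 come from the nitrile oxide, C8 and C9 come from the alkene, and the ring runs C5, N1, O6, C9, C8 and back to C5.

Now read the left side of the arrow. In the nitrile oxide, C5 carries one hydrogen and a triple bond to N1. N1 bears the formal plus charge, and O6, joined to N1 by a single bond, bears the formal minus charge. In the alkene, C8 and C9 share the double bond. C8 carries one hydrogen and a methylene group that leads to the acetate ester, and C9 carries two methyl groups.

Where does each end of the nitrile oxide go? The right side of the arrow tells you: carbon C5 ends up on C8, and oxygen O6 ends up on C9, the carbon with the two methyl groups. C5-C8 forms and O6-C9 forms in the same step. C5-N1 drops to a double bond, and C8-C9 drops to a single bond. N1-O6 is drawn single on both sides of the arrow.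

What becomes of the formal charges? The product as drawn has none: N1 is neutral, with a double bond to C5 and a single bond to O6. The drawn product holds a ring of five atoms, in which C9 bears O6 and both methyl groups, and C8 bears its hydrogen and the side chain with the ester. C8 is a stereocentre in the product. The ester group carries no labels, and none of its bonds changes.

How high is the barrier to all this?

Each number in a solvent rests on single points at the gas-phase geometries, in electronic energy at B3LYP-D3(BJ)/def2-SVP, and is set against the gas phase; the barrier is counted from the complex of the two partners; up to 0.5 kcal/mol counts as about the same. The calculation gives a barrier of 21.0 kcal/mol in the gas phase. The conductor-like model lowers the barrier by 0.3 kcal/mol in acetonitrile and lowers it by 0.2 kcal/mol in toluene: both count as about the same as in the gas phase. SMD lowers the barrier by 0.7 kcal/mol in acetonitrile and lowers it by 0.1 kcal/mol in toluene: the second counts as about the same as in the gas phase. The conductor-like model and SMD lie within 0.5 kcal/mol of each other in the barrier, for each solvent. By charge is meant the IAO charge. The labelled atoms are C5, N1 and O6 of the nitrile oxide and C8 and C9 of the alkene, and at them C5-C8 and O6-C9 form, C5-N1 drops to a double bond and C8-C9 drops to a single bond. Signs aside, the labelled atoms bear 0.18 e less charge at the transition state than at the reactant end of the path. Take 100 steps computed alike whose labelled atoms bear over 0.10 e less charge, signs aside, at the transition state: acetonitrile in the conductor-like model lowers the barrier in 30 of them, leaves it about the same in 35 and raises it in 35; this step is among the 35 with about the same barrier; in SMD acetonitrile lowers this step's barrier.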